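Let me set out the fork. I start from two molecules, `O=[C:3]=[C:1](F)F` and `[CH:5]#[C:4]C(C)(C)Br`, and both paths start from this same pair. In the first molecule, C3 is the carbonyl carbon and C1 carries the two fluorines. In the second, C4 is the alkyne carbon that carries the carbon with the bromine and the two methyl groups. C5 is the alkyne end with its hydrogen. Two new bonds must join these four atoms. There are two ways to pair them.

I write out the first pairing: `O=[C:3]=[C:1](F)F.CC(C)(Br)[C:4]#[CH:5]>>CC(C)(Br)[C:4]1=[CH:5][C:3](=O)[C:1]1(F)F`. Here C3-C5 forms and C1-C4 forms. The carbonyl carbon goes to the unsubstituted alkyne carbon, and I call this the unsubstituted carbon to carbonyl carbon path.

Now the second pairing: `O=[C:3]=[C:1](F)F.CC(C)(Br)[C:4]#[CH:5]>>CC(C)(Br)[C:4]1=[CH:5][C:1](F)(F)[C:3]1=O`. Here C3-C4 forms and C1-C5 forms. The carbonyl carbon goes to the substituted alkyne carbon, and this is the substituted carbon to carbonyl carbon path.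

Either way a four-membered ring closes. On both paths C1-C3 drops to a single bond and C4-C5 drops to a double bond. The two products differ in one thing: where the carbonyl group stands relative to the carbon with the bromine.

I have three open questions. How far has each new bond come at each transition state? How high is each barrier? What sets the two transition states apart?

I take the bonds now. By bond order is meant the Wiberg bond order in the IAO basis, by charge the IAO charge, at B3LYP-D3(BJ)/def2-SVP. In the computed transition state, C3-C5 stands at 31% of its change in bond order at the transition state of the unsubstituted carbon to carbonyl carbon path, and C1-C4 stands at 7% of its change in bond order. I ask the same thing of the other pairing. Here, C3-C4 stands at 34% of its change in bond order at the transition state of the substituted carbon to carbonyl carbon path, and C1-C5 stands at 10% of its change in bond order.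

Next come the energies. Unless the sentence names something else, read every energy as electronic energy at ωB97M-V/def2-TZVP on geometries from B3LYP-D3(BJ)/def2-SVP in the gas phase and every barrier as measured from the separated molecules. How high are the two barriers? In the calculation, from the unsubstituted carbon to carbonyl carbon path to the substituted carbon to carbonyl carbon path the barrier in electronic energy above the separated molecules at ωB97M-V/def2-TZVP//B3LYP-D3(BJ)/def2-SVP in the gas phase goes up by 1.6 kcal/mol, from 5.8 kcal/mol to 7.4 kcal/mol. I commit to the verdict on the two pairings: the unsubstituted carbon to carbonyl carbon path is favoured over the substituted carbon to carbonyl carbon path, of the paths computed.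

Now I go through the transition states one question at a time. Where do they stand along the paths? The transition state is early in both paths. Which new bond has come further inside each one? At the transition state of the unsubstituted carbon to carbonyl carbon path, C1-C4 is less advanced than C3-C5. The other pairing gets the same question, and at the transition state of the substituted carbon to carbonyl carbon path, C1-C5 is less advanced than C3-C4.

What about the charges? I begin with the carbon that carries the fluorines: the charge on C1 at the transition state of the substituted carbon to carbonyl carbon path, 0.40 e, is more positive than that at the transition state of the unsubstituted carbon to carbonyl carbon path, 0.37 e. At the carbonyl carbon, the charge on C3 at the transition state of the unsubstituted carbon to carbonyl carbon path, 0.27 e, and that at the transition state of the substituted carbon to carbonyl carbon path, 0.26 e, are about the same. I move on to the two alkyne carbons. The unsubstituted carbon to carbonyl carbon path shows a charge of -0.17 e on C5 at the transition state of the unsubstituted carbon to carbonyl carbon path and a charge of 0.06 e on C4. The substituted carbon to carbonyl carbon path shows a charge of 0.03 e on C4 at the transition state of the substituted carbon to carbonyl carbon path and a charge of -0.12 e on C5.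

And the two products? The reaction energy in electronic energy between the separate, relaxed molecules of the two sides at ωB97M-V/def2-TZVP//B3LYP-D3(BJ)/def2-SVP in the gas phase on the unsubstituted carbon to carbonyl carbon path, -75.2 kcal/mol, and that on the substituted carbon to carbonyl carbon path, -75.5 kcal/mol, are about the same.

One last look at the barriers: the barrier in electronic energy above the separated molecules at B3LYP-D3(BJ)/def2-SVP in the gas phase on the substituted carbon to carbonyl carbon path, 3.0 kcal/mol, is higher than that on the unsubstituted carbon to carbonyl carbon path, 0.9 kcal/mol.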